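In the reactant `C1[CH2:8][CH:7]1[O:9][CH:4]=[O:1]` a formate group hangs from a three-membered carbon ring. The ester oxygen O9 is bonded to the ring carbon C7, and the neighbouring ring carbon C8 carries the hydrogen H8. The formyl carbon C4 sits between O9 and the carbonyl oxygen O1. The products are `[CH:7]1=[CH:8]C1` and `[O:9]=[CH:4][OH:1]`. To get there, O1-H8 forms, C8-H8 breaks and O9-C7 breaks. Within the ring, C7-C8 rises to a double bond. In the formate unit, C4-O9 rises to a double bond and O1-C4 drops to a single bond. The atoms O1, C4, O9, C7, C8 and H8 make up a ring of six atoms in the transition state.

From the structures one would expect a single saddle with no intermediate. The forecaster reasoned that the closing of the six reacting atoms into one ring would let all changes happen in one passage. It reasoned that the product alkene, held in a three-membered ring, would be much less comfortable than an open-chain alkene. The forecaster thought that H8 would be held more tightly on a ring carbon than on an ordinary alkyl carbon. Both effects were expected to push the barrier above that of an open-chain formate. The forecaster argued that so uncomfortable a product should place the saddle late. On the sequence, the forecaster judged the carbon-oxygen bond to be the weaker and more polarizable of the two breaking bonds, so it expected O9-C7 to change before C8-H8. It thought that a ring carbon would host positive charge poorly, and that this would keep the two events close.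

Two conventions are needed for the walk along the path. For energies, barriers are counted from the minimum at the reactant end of the path; unless something else is named they are given in electronic energy, in the gas phase, at B3LYP-D3(BJ)/def2-SVP. For the bonds, by bond order is meant the Wiberg bond order in the IAO basis, by charge the IAO charge.

The place to look at on the reactant side is the gap between O1 and H8, beside the two bonds that have to break: 25% into the stretch of the path in which the bonds change, the electronic energy at B3LYP-D3(BJ)/def2-SVP in the gas phase stands at 31.1 kcal/mol above the minimum at the reactant end of the path; O1-H8 is 1.68 Å long (bond order 0.07), C8-H8 is 1.09 Å long (0.84), O9-C7 is 1.81 Å long (0.73). What to look for next is the top of the profile. There the calculation gives a barrier of 58.3 kcal/mol in electronic energy above the minimum at the reactant end of the path at B3LYP-D3(BJ)/def2-SVP in the gas phase. On the same geometries it gives a barrier of 61.4 kcal/mol in electronic energy above the minimum at the reactant end of the path at ωB97M-V/def2-TZVP//B3LYP-D3(BJ)/def2-SVP in the gas phase. On the height, the blind forecast of 55.0 kcal/mol for the barrier in electronic energy above the minimum at the reactant end of the path at B3LYP-D3(BJ)/def2-SVP in the gas phase came out 3.3 kcal/mol too low.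

Where on the path does this top stand? According to the calculation, the transition state lies at 55% of the stretch of the path in which the bonds change. On its position, the blind forecast that the transition state would be late holds: judged by how far the bond changes have come, the transition state is late. For the hydrogen caught between its two partners, the calculation finds that at the transition state, C8-H8 and O1-H8 are about equally far along.

How do the three drawn bond changes lie along the path? By the calculation, O9-C7 reaches half of its change at 48% of the stretch of the path in which the bonds change, and C8-H8 reaches half of its change at 50% of that stretch. For the new bond to hydrogen, O1-H8 reaches half of its change at 51% of that stretch. On the sequence, the blind forecast that O9-C7 would change before C8-H8 along the path stays open: the calculation does not settle it. On the form of the path, the forecast that the path would run in one stage holds: along the path the bonds change in one stage.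

What remains is the product end, where the acid and the ring alkene are to be looked at as two separate molecules: 100% into the stretch of the path in which the bonds change, the electronic energy at B3LYP-D3(BJ)/def2-SVP in the gas phase stands at 46.1 kcal/mol above the minimum at the reactant end of the path; O1-H8 is 0.99 Å long (bond order 0.76), C8-H8 is 1.85 Å long (0.07), O9-C7 is 2.31 Å long (0.06).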